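The forecaster looked at `O1C(=O)[C@H](C)C[C@@H]1C[C@@H](C)[C@H]1CCCC[N:2]2CCC[C@@H]12.[CH3:3][Br:7]>>C[C@@H]1C[C@H](C[C@@H](C)[C@H]2CCCC[N@@+:2]3([CH3:3])CCC[C@@H]23)OC1=O.[Br-:7]` and thought first of the charges: two neutral partners should give a pair of ions.

The change drawn is a displacement of halide from an alkyl halide by a tertiary amine.

The drawing is easy to read. N2-C3 forms and C3-Br7 breaks. N2 carries a positive charge in the product, and Br7 leaves as bromide. No bond of the lactone ring changes.

The forecaster reasoned that nothing around the partners would ease the growing charge separation. It expected a late transition state with the charge largely on the bromine. The forecaster thought the tied-back ring substituents on N2 would leave its lone pair exposed and make it a keen nucleophile. It expected the branched side chain on a nearby ring carbon to get in the way of the incoming methyl group. The methyl carbon should be an easy target, and bromide should be a good group to lose. The forecaster judged that the large substrate would help carry the developing charge. It thought the ester group of the lactone might add slight help. It expected the barrier to be somewhat higher than for the simplest tertiary amine, because of that obstruction and the loss of good contacts between the partners. The forecaster expected the carbon-bromine bond to be stretched well past its normal length. It reasoned that the forming N2-C3 bond should be fairly short because of that late character.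

The neural network potential OrbMol v2 produced the geometries and energies. Gas-phase electronic energy is meant, counted from the two partners' complex, unless said otherwise.

The step comes out with a barrier of 22.9 kcal/mol. The blind forecast of 19.0 kcal/mol for the barrier was 3.9 kcal/mol too low. The path was followed from a single initial conformer.

Next comes the bond that forms. The product has N2-C3 at 1.50 Å at the path's end, and the transition state shows N2-C3 at 1.94 Å in the transition structure. The forecast of 2.05 Å for N2-C3 lay 0.11 Å too long.

The charges and the Wiberg bond orders are from GFN2-xTB. The saddle point has N2-C3 with a bond order of 0.41 in the transition structure and C3-Br7 with a bond order of 0.54. Across the methyl carbon, the calculation shows an angle N2-C3-Br7 of 178° in the transition state.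

That leaves the bond that breaks. The reactant shows a C3-Br7 distance of 1.94 Å at the start of the path, and the transition state shows C3-Br7 of length 2.46 Å in the transition state. The guess of 2.50 Å for C3-Br7 ended up 0.04 Å too long. The potential approximates ωB97M-V/def2-TZVPD.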